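What can be read off the drawings before any energy is asked for? The diene `F/[CH:6]=[CH:4]/[CH:7]=[CH2:9]` carries a fluorine on its terminal carbon C6, while the other terminus, C9, is a plain methylene end. The partner `O=C1OC(=O)[CH:3]=[CH:1]1` is a five-membered ring in which C1 and C3 share a double bond, and each of the two sits next to a carbonyl group of the anhydride. The whole change is `F/[CH:6]=[CH:4]/[CH:7]=[CH2:9].O=C1OC(=O)[CH:3]=[CH:1]1>>O=C1OC(=O)[C@@H:3]2[C@@H:6](F)[CH:4]=[CH:7][CH2:9][C@H:1]12`. Two bonds form, C9-C1 and C6-C3. C9-C7, C4-C6 and C1-C3 each drop to a single bond, and C7-C4 rises to a double bond. At the transition state the reacting atoms make a ring of six.

Where is the fork? Both paths make the same bonds. They go by the names exo and endo, and they end in different products: the exo product is `O=C1OC(=O)[C@H:1]2[CH2:9][CH:7]=[CH:4][C@H:6](F)[C@@H:3]12`, the endo product is `O=C1OC(=O)[C@@H:1]2[CH2:9][CH:7]=[CH:4][C@H:6](F)[C@H:3]12`. The two differ in the configuration at C1 and C3 relative to C6, the carbon with the fluorine.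

What would one say from the structures alone? The forecaster reasoned that the carbonyl groups of the anhydride would interact favourably with the diene in the endo arrangement. It reasoned that attraction between the two stacked partners would add to this in the gas phase. The forecaster thought that repulsion between the lone pairs of fluorine and a carbonyl oxygen would take something away from that advantage. Fluorine being small, the penalty was expected to stay limited. The forecaster expected that the endo path would keep the lower barrier, with a gap that should be narrower than for a diene without the fluorine.

To test this, a convention for the energies has to be fixed: unless something else is named, an energy here is an electronic energy at ωB97M-V/def2-TZVP on geometries from B3LYP-D3(BJ)/def2-SVP in the gas phase, and a barrier is counted from the separated molecules. On the order of the two barriers, the blind forecast that the endo path would have the lower barrier holds: the barrier in electronic energy above the separated molecules at ωB97M-V/def2-TZVP//B3LYP-D3(BJ)/def2-SVP in the gas phase on the endo path, 13.6 kcal/mol, is lower than that on the exo path, 15.8 kcal/mol. The next thing to know is the size of the difference, and the calculation finds that the barrier in electronic energy above the separated molecules at ωB97M-V/def2-TZVP//B3LYP-D3(BJ)/def2-SVP in the gas phase of the endo path lies 2.2 kcal/mol below that of the exo path. The blind forecast of 1.5 kcal/mol for the gap by which the endo path would lie below the other, both barriers taken in electronic energy above the separated molecules at ωB97M-V/def2-TZVP//B3LYP-D3(BJ)/def2-SVP in the gas phase, came out 0.7 kcal/mol too small, which counts as a hit. As a verdict on the fork, the endo path is favoured over the exo path, of the paths computed.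

What sets the two saddle points apart in geometry? On the exo path, C6-C3 at the exo transition state, 2.32 Å, is longer than C9-C1, 2.21 Å. On the endo path, C9-C1 at the endo transition state, 2.19 Å, is shorter than C6-C3, 2.31 Å. Before charges are set side by side their meaning must be stated: by bond order is meant the Wiberg bond order in the IAO basis, by charge the IAO charge, at B3LYP-D3(BJ)/def2-SVP. With that fixed, the two paths are about the same in the C9-C1 distance, the C6-C3 distance, the charge on C9, the charge on C6, the charge on C1 and the charge on C3, all at the transition state. How far along the path do the saddle points lie? In the optimised structures the transition state is early in both paths.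

Do the products tell the paths apart? For the reaction energies, the reaction energy in electronic energy between the separate, relaxed molecules of the two sides at ωB97M-V/def2-TZVP//B3LYP-D3(BJ)/def2-SVP in the gas phase on the exo path, -46.1 kcal/mol, and that on the endo path, -46.0 kcal/mol, are about the same. A last question is what the geometry's own level says about the barriers, and there the barrier in electronic energy above the separated molecules at B3LYP-D3(BJ)/def2-SVP in the gas phase on the exo path, 8.9 kcal/mol, is higher than that on the endo path, 6.7 kcal/mol.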